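The bonds to be made and broken stand in the labelled reaction `O=[c:1]1[o:3][n:7][c:9](-[c:2]2ccc(F)nc2)[o:4]1>>O=[C:1]=[O:3].Fc1cc[c:2]([N:7]=[C:9]=[O:4])cn1`: C2-N7 forms; C2-C9, N7-O3 and C1-O4 break. The reactant is a five-membered ring of two carbons, two oxygens and one nitrogen, and it carries a six-membered pyridine ring as its one substituent. Within that ring, C1 stands between O3 and O4 and bears an exocyclic carbonyl oxygen. N7 is bonded to O3 and to C9, and C9, the ring atom between N7 and O4, bears the pyridine ring through C2. C2 has two ring neighbours in the pyridine, both carbons bearing hydrogen, and one of them is bonded to the pyridine nitrogen. The pyridine carbon para to C2 bears fluorine and is itself bonded to the pyridine nitrogen. Two molecules come out of the reaction: carbon dioxide, in which C1 bears O3 and the carbonyl oxygen through two double bonds, and an isocyanate, in which N7 now bears C2 and a double bond to C9, and C9 bears a double bond to O4. A card (a summary in numbers, counted over reactions of one class) of this reaction's class rests on 50 reactions that we have computed ourselves; each is, as drawn, a loss of carbon dioxide from a dioxazolone to an isocyanate (the Lossen type); they all start from a 1,4,2-dioxazol-5-one whose position 3 bears a pyridin-3-yl ring with a group at its own position 6. Measured from the minimum at the reactant end of the path, every barrier here is an electronic energy at ωB97M-V/def2-TZVP//B3LYP-D3(BJ)/def2-SVP in the gas phase. The card's median barrier is 44.5 kcal/mol, and eight of ten of its barriers lie between 44.1 kcal/mol and 45.0 kcal/mol. The card checks itself: one member is left out and estimated by the median of the rest, and so each in turn; the mean miss is 0.3 kcal/mol, and for 100% of the members the estimate comes within two kcal/mol. For this reaction, left out of the count, the card says 44.5 kcal/mol. 44.1 kcal/mol is the barrier from this reaction's own calculation. Against the card's middle eight tenths this barrier lies at the span's lower edge, within 0.1 kcal/mol of that end. The estimate is 0.4 kcal/mol too high; this miss is larger than the card's mean error, 0.3 kcal/mol. At the saddle point, for C2-N7 the card's middle eight tenths run from 2.13 Å to 2.16 Å, the card's estimate is 2.15 Å, the calculated length 2.16 Å; for C2-C9 the card's middle eight tenths run from 1.52 Å to 1.53 Å, the card's estimate is 1.52 Å, the calculated length 1.52 Å; for N7-O3 the card's middle eight tenths run from 1.91 Å to 1.95 Å, the card's estimate is 1.93 Å, the calculated length 1.92 Å; for C1-O4 the card's middle eight tenths run from 2.06 Å to 2.20 Å, the card's estimate is 2.13 Å, the calculated length 2.18 Å.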